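What barrier does the step `Clc1cccc([C:9]2=[CH:2][C@@H:6]3O[C@H:7]2[CH:1]=[CH:3]3)c1>>Clc1cccc(-[c:9]2[cH:2][cH:6]o[cH:7]2)c1.[CH:3]#[CH:1]` have at each level of theory applied to one set of optimised structures, and how far does the number differ from level to level?

Two bonds have to break, C6-C3 and C7-C1, and the drawing shows no new bond between atoms that were apart. C6 and C7 are the two ring carbons that carry the oxygen bridge, and C3 and C1 are joined to each other by a double bond. C1-C3 rises to a triple bond, and this pair of carbons leaves as `C#C`. C6-C2 rises to a double bond, C9-C7 rises to a double bond, and C2-C9 drops to a single bond. The five-membered ring of `Clc1cccc(-[c:9]2[cH:2][cH:6]o[cH:7]2)c1` is then made up of C9, C2, C6, the oxygen and C7, and the chlorophenyl group stands on C9 on both sides of the arrow.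

The step drawn here, read from left to right, is a retro-Diels-Alder loss of an alkyne from a 7-oxanorbornadiene to a furan.

The saddle point and the minima on both sides were optimised at B3LYP-D3(BJ)/def2-SVP, and every other level here is a single point on those structures. Three things are open for this saddle point. What barrier does each level give? What reaction energy does each level give? And what is the shift of each barrier against the geometry's own level?

Unless something else is named, an energy here is an electronic energy at B3LYP-D3(BJ)/def2-SVP in the gas phase, and a barrier is counted from the reactant at its lowest located minimum.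

The account starts at the level of the geometry. For the reactant `Clc1cccc(C2=C[C@H]3C=C[C@@H]2O3)c1`, the calculation gives a barrier of 37.0 kcal/mol in electronic energy above the reactant at its lowest located minimum at B3LYP-D3(BJ)/def2-SVP in the gas phase. The step as a whole carries a reaction energy of 15.2 kcal/mol in electronic energy between the separate, relaxed molecules of the two sides at B3LYP-D3(BJ)/def2-SVP in the gas phase.

The basis set is the next thing to vary, with the functional kept. The first single point gives a barrier of 39.0 kcal/mol in electronic energy above the reactant at its lowest located minimum at B3LYP-D3(BJ)/6-31G(d)//B3LYP-D3(BJ)/def2-SVP in the gas phase. For the whole step it gives a reaction energy of 18.6 kcal/mol in electronic energy between the separate, relaxed molecules of the two sides at B3LYP-D3(BJ)/6-31G(d)//B3LYP-D3(BJ)/def2-SVP in the gas phase. Going from B3LYP-D3(BJ)/def2-SVP to B3LYP-D3(BJ)/6-31G(d)//B3LYP-D3(BJ)/def2-SVP, in electronic energy in the gas phase, raises the barrier, counted from the reactant at its lowest located minimum, by 2.0 kcal/mol.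

A second single point again differs from the geometry's own level in the basis set alone, and it gives a barrier of 35.3 kcal/mol in electronic energy above the reactant at its lowest located minimum at B3LYP-D3(BJ)/def2-TZVP//B3LYP-D3(BJ)/def2-SVP in the gas phase. The two sides of the step stand apart by a reaction energy of 10.9 kcal/mol in electronic energy between the separate, relaxed molecules of the two sides at B3LYP-D3(BJ)/def2-TZVP//B3LYP-D3(BJ)/def2-SVP in the gas phase. Going from B3LYP-D3(BJ)/def2-SVP to B3LYP-D3(BJ)/def2-TZVP//B3LYP-D3(BJ)/def2-SVP, in electronic energy in the gas phase, lowers the barrier, counted from the reactant at its lowest located minimum, by 1.7 kcal/mol.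

Now the functional is replaced, and the basis set of that last single point stays. The saddle point then has a barrier of 41.4 kcal/mol in electronic energy above the reactant at its lowest located minimum at PBE0-D3(BJ)/def2-TZVP//B3LYP-D3(BJ)/def2-SVP in the gas phase. The whole step comes to a reaction energy of 21.3 kcal/mol in electronic energy between the separate, relaxed molecules of the two sides at PBE0-D3(BJ)/def2-TZVP//B3LYP-D3(BJ)/def2-SVP in the gas phase. Going from B3LYP-D3(BJ)/def2-SVP to PBE0-D3(BJ)/def2-TZVP//B3LYP-D3(BJ)/def2-SVP, in electronic energy in the gas phase, raises the barrier, counted from the reactant at its lowest located minimum, by 4.5 kcal/mol.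

The remaining single point differs from the geometry's own level in both functional and basis set, and it gives a barrier of 42.7 kcal/mol in electronic energy above the reactant at its lowest located minimum at ωB97X-D/6-311+G(d,p)//B3LYP-D3(BJ)/def2-SVP in the gas phase. Going from B3LYP-D3(BJ)/def2-SVP to ωB97X-D/6-311+G(d,p)//B3LYP-D3(BJ)/def2-SVP, in electronic energy in the gas phase, raises the barrier, counted from the reactant at its lowest located minimum, by 5.8 kcal/mol. For the whole step, the same single points give a reaction energy of 16.5 kcal/mol in electronic energy between the separate, relaxed molecules of the two sides at ωB97X-D/6-311+G(d,p)//B3LYP-D3(BJ)/def2-SVP in the gas phase.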